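Two bonds are at stake in `F[B-:8](F)([CH2:3][CH:2]=[CH2:7])[N+:6](C1CC1)=[CH2:1]>>F[B:8](F)[N:6](C1CC1)[CH2:1][CH2:7][CH:2]=[CH2:3]`: C7-C1 forms and C3-B8 breaks. As drawn, from left to right, this step is a transfer of the allyl group from boron to the imine carbon within the adduct of an allylborane with an imine, over a ring of six, giving an aminoborane. The reactant is a single molecule in which boron and nitrogen are joined, with B8 formally negative and N6 formally positive. B8 bears two fluorines and the allyl group, attached through its methylene end C3. From C3 the group runs on to C2 and ends in the terminal methylene C7, with the double bond between C2 and C7. N6 bears a cyclopropyl ring and is double-bonded to C1, a methylene carbon. The partners in the new bond are C1 and C7, the allyl end that is not attached to boron. At the saddle point the ring of six reacting atoms is a chair. C7-C2 drops to a single bond, C2-C3 rises to a double bond, and N6-C1 drops to a single bond. In the product C1 and C7 are linked methylene carbons, and C2 and C3 form a new terminal alkene at the end of that chain. N6 is neutral and bears the cyclopropyl ring, C1 and B8, while neutral B8 bears the two fluorines and N6. Both barriers are electronic energies in the gas phase, counted from the reactant at its lowest located minimum, on geometries from B3LYP-D3(BJ)/def2-SVP. 6.6 kcal/mol at B3LYP-D3(BJ)/def2-SVP, 9.7 kcal/mol at ωB97M-V/def2-TZVP: this step's barrier moves by +3.1 kcal/mol between the two. The class's own record, 192 steps computed alike: a median move of +3.8 kcal/mol, eight of ten from +2.8 kcal/mol to +4.7 kcal/mol: this step lies inside that span. For a next step computed alike expect the barrier at ωB97M-V/def2-TZVP within 1.0 kcal/mol of its barrier at B3LYP-D3(BJ)/def2-SVP plus the class's median: in eight of ten cases or more a counted step stayed within the allowance. By themselves this step's two barriers differ by 3.1 kcal/mol; the median puts the sum at 10.4 kcal/mol, a distance of 0.7 kcal/mol: within the allowance. This step is itself among the 192 steps counted.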